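The ring of four reacting atoms at the saddle point, the one in which the bonds change, belongs to this reaction: `N/[C:7](O)=[C:4](\N)C[C:8](O)=[O:6]>>N[C@:7]1(O)[O:6][C@@:8]2(O)C[C@:4]21N`. In this step a carbon-carbon bond forms, a carbon-oxygen bond forms, a carbon-carbon double bond becomes a single bond and a carbon-oxygen double bond becomes a single bond; the steps of its class, steps that start from one molecule, taken from a public data set and computed anew, all share this pattern of bonds between the same elements. Membership goes by the changing bonds and by which of them share an atom, not by what else the molecule bears; the largest member has 9 non-hydrogen atoms.

Reading the reactant off the drawing: it's one open chain of four carbons. At one end stands C7, bearing an amino group and a hydroxyl group, double-bonded to C4. C4 bears a second amino group and is joined to a methylene carbon. That methylene carbon links C4 to C8, the carbon of a carboxylic acid group, which has a hydroxyl group and a double bond to O6. Note for later: the methylene carbon stays outside the ring of reacting atoms. Both double bonds of the chain take part. C8-C4 forms and C7-O6 forms; in the same step C7-C4 drops to a single bond and C8-O6 drops to a single bond. What's new in the product is a bicycle: C8-C4 closes a three-membered carbon ring through the methylene carbon, and C7-O6 closes a second ring that shares C8-C4 with it. O6 is now an ether oxygen between C7 and C8, and C4, C7 and C8 each have four single bonds.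

B3LYP-D3(BJ)/def2-SVP, gas phase, for energies, geometries and harmonic frequencies alike; in this class one molecule passes through the saddle point, and both barriers count from the minimum at the reactant end of the path. To the electronic barrier is added the change in zero-point energy, the energy that a molecule's vibrations keep even at absolute zero. The electronic barrier of this step, 60.0 kcal/mol, becomes 58.6 kcal/mol with zero-point energy: the correction amounts to -1.4 kcal/mol. -1.6 kcal/mol is the median correction over 107 of the class's steps, and -2.5 kcal/mol to -1.0 kcal/mol holds four in five of them; the step told here lies inside that range. To estimate a further step of this class, take 1.6 kcal/mol off its electronic barrier and expect to be within 0.9 kcal/mol, as for at least four in five counted steps. Checked on this step itself: 58.4 kcal/mol from the rule, 58.6 kcal/mol from the calculation, a distance of 0.2 kcal/mol, inside the margin.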